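The bonds at stake sit in the step `CC1CCN(C[C@H]2Cc3ccccc3[C:6]2=[O:8])CC1.[FeH2:4]<-1<-2(<-[C-]#[O+])<-[P](C)(CC[NH:1]2CC[P:5]1(C)C)C>>CC1CCN(C[C@H]2Cc3ccccc3[C@H:6]2[O-:8])CC1.[FeH+:4]<-1<-2(<-[C-]#[O+])<-[P:5](C)(C)CC[NH:1]2CC[P]1(C)C`: as drawn, C6-H4a forms while Fe4-H4a breaks. What happens here is the shift of a hydride from a pincer complex of iron to a carbonyl group, as far as the ion pair. The ketone carbon C6 lies in a five-membered ring fused to a benzene ring, and the ring carbon next to it bears a methylpiperidinylmethyl group. The ligands of Fe4 at the start include carbon monoxide and an amine pincer with two dimethylphosphino arms, and the metal also holds the hydrides H4a and H4b, while N1 carries H1. OrbMol v2 (a neural network potential) provided coordinates and energies. The two molecules lie together as a single complex at the start. The complex was taken as a singlet throughout.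

The forecaster saw the drawing, the kind of step, the method and a note on the starting form, and no number. The forecaster took the iron as a neutral, electron-rich centre, fed by the phosphine arms and the amine, and judged the Fe4-H4a bond weak and the hydride willing to leave. The lone carbon monoxide, it reasoned, withdrew some density, though not enough to spoil this. It rated C6 as moderately electrophilic, a ring-bound carbonyl that lost some conjugation on attack and had one face somewhat hindered by the neighbouring branched carbon. It counted on H1 to reach O8 as charge built there, easing the cost of separating charge in the gas phase, and it gave the remote substrate nitrogen little part. From a hydrogen-bonded encounter minimum it looked for a modest barrier and an ion pair only mildly uphill, with the attraction between the ions and the new carbon-hydrogen bond offsetting much of the cost. For so mildly uphill a step, the forecaster reasoned that the saddle point lay a little past the middle, and it expected Fe4-H4a stretched only modestly and C6-H4a still long.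

OrbMol v2 approximates ωB97M-V/def2-TZVPD; a small network taught at this level on like steps corrected its electronic energies. Zero-point energy is left out of the electronic energies, while a hydrogen moves in this step. Energies are gas-phase electronic energy, measured from the starting minimum. The path crosses a saddle point 8.0 kcal/mol above the start. Only one starting arrangement and conformer of the partners was followed. For the barrier the guess stood at 9.5 kcal/mol, 1.5 kcal/mol too high. The end lies 6.3 kcal/mol above the start. The forecast of 4.0 kcal/mol for the end minus the start was 2.3 kcal/mol too low. In one direction, forward or back, the barrier lies near the method's error.

C6-H4a is 1.57 Å at the saddle. For C6-H4a at the transition state the guess stood at 1.60 Å, 0.03 Å too long. Fe4-H4a reads 1.65 Å at the saddle. The guess of 1.66 Å for Fe4-H4a in the transition state came out 0.01 Å too long. O8···H1 is 1.90 Å in the transition structure, and at the saddle point N1-H1 stands at 1.03 Å. O8-C6 stands at 1.25 Å at the saddle point. Fe4-H4b stands at 1.54 Å at the saddle point, and at the transition state Fe4-N1 reads 2.08 Å. Fe4-P5 is 2.20 Å at the transition state.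

In the product form, C6 carries the former H4a and the oxide oxygen O8, and iron keeps H4b, the carbon monoxide and the pincer. At the end H1 is still on N1 and holds O8, and the two ions lie together as a pair. At the end H4a still bridges to Fe4, though no bond is drawn. No bond lengths are given for the start and the end, as too few were checked.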